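Student: I can draw both ends of this reaction, but what happens to the bonds in between?

Tutor: Which of the three changing bonds has come furthest when the path reaches its saddle point? Start from the drawing: `COc1ccc([C:6]#[CH:9])cc1.C1CO[BH:3]O1>>COc1ccc(/[CH:6]=[CH:9]/[B:3]2OCCO2)cc1`. As drawn, from left to right, this step is a hydroboration of an alkyne by a free monomeric borane, boron and hydrogen adding to one side over four centres. Partner A is `[CH:9]#[C:6]c1ccc(OC)cc1`, which bears C6 and C9, and partner B is `[BH:3]1OCCO1`, which bears B3 and H3.

Partner A carries a benzene ring with a methoxy group para to the alkyne. C6 is the ring-bound carbon of the triple bond, and C9 is its terminal carbon, bearing a hydrogen. Partner B is a five-membered ring of two carbons, two oxygens and one boron. The boron, B3, carries H3. Each of the two alkyne carbons takes a new partner: C9 takes boron, C6 takes hydrogen, and B3-H3 breaks.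

How long are these bonds at the saddle point, how far has each changed, where does that point lie on the path, and what does the climb cost? The optimised structure has C9-B3 at 1.75 Å and C6-H3 at 1.71 Å and B3-H3 at 1.27 Å at the transition state. For scale, the ends of the path have B3-H3 measuring 1.20 Å at the reactant end of the path, C9-B3 measuring 1.54 Å at the product end of the path and C6-H3 measuring 1.10 Å.

How far has each bond changed? Bond orders are Wiberg bond orders in the IAO basis and charges are IAO charges, at B3LYP-D3(BJ)/def2-SVP. C9-B3 stands at 52% of its change in bond order at the transition state, while C6-H3 stands at 17% of its change in bond order, and B3-H3 stands at 30% of its change in bond order. Bond against bond, at the transition state, C6-H3 is less advanced than C9-B3, and at the transition state, C9-B3 is further along than B3-H3.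

Where does the saddle point lie? The saddle point is early, and the path has a single stage.

Now the height. Unless something else is named, an energy here is a free energy (harmonic, 1 M) at ωB97M-V/def2-TZVP on geometries from B3LYP-D3(BJ)/def2-SVP in the gas phase and a barrier is counted from the complex of the two partners. The calculation gives a 41.3 kcal/mol barrier at ωB97M-V/def2-TZVP//B3LYP-D3(BJ)/def2-SVP in the gas phase, in free energy (harmonic, 1 M), above the complex of the two partners. The step closes with a reaction energy of -39.2 kcal/mol at ωB97M-V/def2-TZVP//B3LYP-D3(BJ)/def2-SVP in the gas phase, in free energy (harmonic, 1 M), between the minima at the two ends of the path.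

What does it cost, in electronic energy, to bend each partner into shape? The electronic distortion energy of partner B at B3LYP-D3(BJ)/def2-SVP in the gas phase, 27.9 kcal/mol, is larger than that of partner A, 9.7 kcal/mol. The 9.7 kcal/mol of electronic energy to distort partner A, the 27.9 kcal/mol of electronic energy to distort partner B and the electronic interaction energy of -5.6 kcal/mol between them add up to the barrier of 32.0 kcal/mol in electronic energy above the separated molecules at B3LYP-D3(BJ)/def2-SVP in the gas phase.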